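The forecaster could see two structures, the list of bonds that change, the level and the medium; it could see no number of the calculation. So what can be read off the drawing alone? Partner A is `NO[CH:1]([OH:2])[C:8](=O)O`, which bears C1, O2, H2 and C8, and partner B is `[CH2:3]=[CH2:9]`, which bears C3 and C9. C1 carries the hydroxyl group of O2 and H2, an aminooxy group bound through oxygen, and the carboxylic acid carbon C8. Partner B is a bare carbon-carbon double bond between C3 and C9. Two bonds must form, C3-H2 and C9-C8, and two must break, H2-O2 and C8-C1. C1-O2 rises to a double bond and C9-C3 drops to a single bond. The reacting atoms form a ring of six atoms at the transition state.

What height, what lengths and what shape can be argued from that much? The forecaster reasoned that the step would be demanding because partner B was unactivated and the bond to be broken was an ordinary carbon-carbon single bond. The forecaster expected the two oxygens on C1 to lower the cost somewhat by helping carbonyl character develop there. The forecaster reasoned that the gains and losses among the bonds would roughly balance, so the transition state should be central. The forecaster expected the forming C9-C8 bond to be long at the saddle point. It reasoned that H2-O2 should be stretched yet still intact there.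

The height of the climb has to be pinned down next, and a height needs a convention. Energies are given in electronic energy at ωB97M-V/def2-TZVP//B3LYP-D3(BJ)/def2-SVP in the gas phase, unless something else is named, and a barrier is counted from the complex of the two partners. What does it cost to bend the two partners into place, and what do they return once they touch? The 74.5 kcal/mol of electronic energy to distort partner A, the 14.0 kcal/mol of electronic energy to distort partner B and the electronic interaction energy of -39.1 kcal/mol between them add up to the barrier of 49.4 kcal/mol in electronic energy above the separated molecules at B3LYP-D3(BJ)/def2-SVP in the gas phase. Which partner bears the bending? The electronic distortion energy of partner B at B3LYP-D3(BJ)/def2-SVP in the gas phase, 14.0 kcal/mol, is smaller than that of partner A, 74.5 kcal/mol. For the height itself the calculation arrives at a barrier in electronic energy above the complex of the two partners at ωB97M-V/def2-TZVP//B3LYP-D3(BJ)/def2-SVP in the gas phase that comes to 59.8 kcal/mol. The blind forecast of 48.0 kcal/mol for the barrier in electronic energy above the complex of the two partners at ωB97M-V/def2-TZVP//B3LYP-D3(BJ)/def2-SVP in the gas phase was 11.8 kcal/mol too low.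

How stretched are the bonds at the saddle point? Take the new carbon-carbon contact. The optimised structure has C9-C8 at 2.07 Å at the transition state, against C9-C8 at 1.52 Å at the product end of the path. The blind forecast of 2.15 Å for C9-C8 at the transition state was 0.08 Å too long, which counts as a hit.

The hydroxyl bond is the next thing to ask about. Starting from H2-O2 at 0.98 Å at the reactant end of the path, the path reaches H2-O2 at 1.30 Å at the transition state. The forecast of 1.20 Å for H2-O2 was 0.10 Å too short, which counts as a hit.

What of the remaining two bonds? The hydrogen's new partner appears with C3-H2 at 1.29 Å, against C3-H2 at 1.10 Å at the product end of the path. For the breaking carbon-carbon bond, the path runs from C8-C1 at 1.55 Å at the reactant end of the path to C8-C1 at 1.89 Å at the transition state.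

Lengths leave open what the electrons are doing. By bond order is meant the Wiberg bond order in the IAO basis, by charge the IAO charge, at B3LYP-D3(BJ)/def2-SVP. Does charge pass between the partners? Partner A has taken up 0.05 e of charge at the transition state, and partner B has given up 0.05 e of charge at the transition state. On the frontier orbitals, the gap from the HOMO of partner A to the LUMO of partner B at B3LYP-D3(BJ)/def2-SVP, 7.4 eV, is larger than the gap from the HOMO of partner B to the LUMO of partner A at B3LYP-D3(BJ)/def2-SVP, 7.1 eV. The migrating hydrogen shows 0.34 e on H2 at the reactant end of the path, then 0.25 e on H2 at the transition state. The carbon receiving it goes from -0.28 e on C3 at the reactant end of the path to -0.41 e on C3 at the transition state.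

How far has each bond come? The two forming bonds show C3-H2 with a bond order of 0.49 and C9-C8 with a bond order of 0.39. The two breaking bonds show H2-O2 with a bond order of 0.37 and C8-C1 with a bond order of 0.50. The pair that changes order shows C1-O2 with a bond order of 1.32 and C9-C3 with a bond order of 1.36. Set against the whole change, C3-H2 has made 51% of its change in bond order, and C9-C8 has made 40% of its change in bond order. On the bonds that break, H2-O2 has made 54% of its change in bond order, and C8-C1 has made 44% of its change in bond order. Does either pair split apart? At the transition state, H2-O2 and C3-H2 are about equally far along, and at the transition state, C8-C1 and C9-C8 are about equally far along. On average the four forming and breaking bonds stand at 47% of their change in bond order at the transition state, with a synchronicity of 0.93 at the transition state. The path runs in one stage. Where on that path does the saddle point stand? The blind forecast that the transition state would be central holds: this is a central transition state.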